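Start with what sits at the reacting atoms, and read it off the drawing: `COC(=O)Oc1cccc[c:2]1[O:3]/[C:6](C)=[N:7]/C>>COC(=O)Oc1cccc[c:2]1[N:7](C)[C:6](C)=[O:3]`. The step drawn here, read from left to right, is a Chapman rearrangement. What do you see on the left? The aromatic ring has six carbons, and you can sort them quickly. C2 carries O3. The ring carbon next to C2 carries the oxygen of a methyl carbonate group, and the other four ring carbons each carry a hydrogen. Now follow the chain away from the ring. O3 is bonded to C6, and C6 carries a methyl group. C6 is also joined by a double bond to N7, and N7 carries a methyl group of its own. So on the left C2 and N7 are linked only through O3 and C6.

What about the two sides as a whole? Count the atoms and you find the same set on each side: the two molecules are isomers, and nothing joins or leaves. Which bonds differ, then? C2-O3 breaks, and C2-N7 forms. O3-C6 rises to a double bond, and C6-N7 drops to a single bond. And the methyl carbonate group? It stands on the same ring carbon on both sides, and none of its bonds changes.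

What is new on the right? The product is a tertiary amide attached to the ring through nitrogen: N7 bears C2, its methyl group and C6, while C6 bears O3 as a carbonyl oxygen beside its methyl group.

Both barriers count from the reactant at its lowest located minimum, at B3LYP-D3(BJ)/def2-SVP in the gas phase, with geometries and harmonic frequencies of that level; in this class one molecule passes through the saddle point. Added here is the change in zero-point energy, the energy that a molecule's vibrations keep even at absolute zero. In electronic energy 39.7 kcal/mol, with zero-point energy 38.4 kcal/mol: this reaction's correction comes to -1.3 kcal/mol. Four in five of 127 counted reactions of the class show a correction from -1.9 kcal/mol to -1.4 kcal/mol, median -1.7 kcal/mol. Among these reactions a correction of -1.7 kcal/mol brought the electronic barrier to the one with zero-point energy, within a margin of 0.3 kcal/mol, in at least four cases in five. Here: 39.7 kcal/mol less 1.7 kcal/mol leaves 38.0 kcal/mol, against 38.4 kcal/mol computed: 0.4 kcal/mol apart, outside the margin.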